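`FC(F)[C:7]#[N+:8][S-:4].C[C:2](C)=[CH:6]c1ccco1`

What does swapping the methyl group on C7 for a difluoromethyl group do to this reaction?

Let's start with the drawing. In `FC(F)[C:7]#[N+:8][S-:4]` the chain runs C7, N8, S4, and C7 carries the difluoromethyl group. In `C[C:7]#[N+:8][S-:4]` the same chain carries a methyl group on C7. The other molecule in both reactions is `C[C:2](C)=[CH:6]c1ccco1`, where C2 carries two methyl groups and C6 carries a hydrogen and the furyl ring. Now compare both sides of the full reaction for the difluoromethyl case: `FC(F)[C:7]#[N+:8][S-:4].C[C:2](C)=[CH:6]c1ccco1>>C[C:2]1(C)[C:7](C(F)F)=[N:8][S:4][C@H:6]1c1ccco1`. C7-C2 forms, S4-C6 forms, C2-C6 drops to a single bond, and C7-N8 drops from a triple to a double bond. The varied group therefore stands directly on an atom that gains a bond.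

What would one expect from the structures alone? The forecaster reasoned that the methyl groups on C2 and the furyl ring on C6 would raise the filled orbital of the alkene. The forecaster argued that a difluoromethyl group on C7 would pull electron density out of the carbon-nitrogen triple bond and lower the empty orbital of that molecule. It reasoned that a methyl group would do the opposite. The forecaster expected the difluoromethyl member to have the lower barrier. It also guessed a definite size for the gap.

The level is ωB97M-V/def2-TZVP//B3LYP-D3(BJ)/def2-SVP in the gas phase and the energies are given in electronic energy, unless something else is named; a barrier is counted from the separated molecules. On the direction of the effect, the blind forecast that the difluoromethyl member would have the lower barrier holds: the barrier in electronic energy above the separated molecules at ωB97M-V/def2-TZVP//B3LYP-D3(BJ)/def2-SVP in the gas phase for the difluoromethyl member, 9.4 kcal/mol, is lower than that for the methyl member, 14.4 kcal/mol. The blind forecast of 2.5 kcal/mol for the gap by which the difluoromethyl member would lie below the other, both barriers taken in electronic energy above the separated molecules at ωB97M-V/def2-TZVP//B3LYP-D3(BJ)/def2-SVP in the gas phase, came out 2.5 kcal/mol too small. Set side by side, the barrier in electronic energy above the separated molecules at ωB97M-V/def2-TZVP//B3LYP-D3(BJ)/def2-SVP in the gas phase of the methyl member lies 5.0 kcal/mol above that of the difluoromethyl member.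

Now let's look at the two transition states. The charges are IAO charges and the bond orders are of Wiberg's kind, in the IAO basis, at B3LYP-D3(BJ)/def2-SVP. The transition state is early in both members.

Take the two new bonds next, C7-C2 and S4-C6. The two members are about the same in the share of its change in bond order that C7-C2 has made, the share of its change in bond order that S4-C6 has made and the charge on C6, all at the transition state.

Now the atom that bears the varied group. The charge on C7 at the transition state of the difluoromethyl member, 0.03 e, is more negative than that at the transition state of the methyl member, 0.11 e. Then come the atoms at the other positions of the new ring. The difluoromethyl member shows C2 with a charge of 0.03 e at the transition state of the difluoromethyl member, beside S4 with a charge of 0.00 e. The methyl member shows C2 with a charge of 0.01 e at the transition state of the methyl member, beside S4 with a charge of -0.02 e.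

Where does the step end? It ends at `CC1(C)C(C(F)F)=NS[C@H]1c1ccco1` for the difluoromethyl member and at `CC1=NS[C@@H](c2ccco2)C1(C)C` for the methyl member. Between the two, the reaction energy in electronic energy between the separate, relaxed molecules of the two sides at ωB97M-V/def2-TZVP//B3LYP-D3(BJ)/def2-SVP in the gas phase for the difluoromethyl member, -57.8 kcal/mol, is lower than that for the methyl member, -47.3 kcal/mol.

For comparison, the barrier in electronic energy above the separated molecules at B3LYP-D3(BJ)/def2-SVP in the gas phase for the difluoromethyl member, 1.4 kcal/mol, is lower than that for the methyl member, 8.4 kcal/mol.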